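`[NH3:2].CCC=[C:6]=[O:1]`

In one of the two molecules, carbon C6 sits between two doubly bonded neighbours: O1 on one side and, on the other, a carbon that bears one hydrogen and an ethyl group. The ethyl group therefore stands one atom away from C6 and not on it, and C6 itself carries neither hydrogen nor alkyl group. O1 is terminal and bears nothing further. The other molecule has a single heavy atom, N2, with three hydrogens on it. The reaction as drawn is `[NH3:2].CCC=[C:6]=[O:1]>>CC/C=[C:6](/[NH3+:2])[O-:1]`. On the right-hand side N2 is bonded to C6 and bears a positive formal charge, while O1 is singly bonded to C6 and bears a negative formal charge; the two charges cancel, so the species is neutral overall. The N2-C6 bond forms and C6-O1 drops to a single bond. All three hydrogens stay on N2, and the ethyl group stays on the carbon next to C6, which keeps a double bond to C6. As drawn, from left to right, this step is a binding step of an addition of a nitrogen nucleophile to a heterocumulene (the nitrogen binds to the middle carbon and the zwitterion forms).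

From these structures one would expect C6 to be strongly electrophilic. The forecaster reasoned that the carbon-oxygen pi bond should be polarised toward O1 and that a low-lying empty orbital should lie on C6. The forecaster judged ammonia a reasonable nucleophile. The forecaster expected the ethyl group to raise the barrier a little, since the attack should fall on C6 and spare the carbon that bears the group. The forecaster inferred a figure for the barrier from this pairing. The forecaster reasoned that the polar continuum would stabilise the developing charge separation, but that the separation would still cost energy. The forecaster concluded that the right-hand side should sit near or above the complex of the two partners. In the forecaster's view a step of that kind should have a transition state that resembles the product, which would make it late. The forecaster pictured one continuous motion of N2 toward C6, and it thought that no second event such as a proton shift would occur. The path should therefore run in one stage.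

Now the calculation. What follows is electronic energy at B3LYP-D3(BJ)/ma-def2-SVP (with p functions on hydrogen) in a conductor-like polarizable continuum model of tetrahydrofuran wherever nothing else is named, with each barrier counted from the complex of the two partners; the geometries were optimised in that medium too. By bond order is meant the Wiberg bond order in the IAO basis. The stretch of the path in which the bonds change serves as the scale for what comes next. Where on that scale does the transition state lie? The transition state lies at 44% of the stretch of the path in which the bonds change. What is there to look at in the molecule at that point? The distance N2-C6 and its bond order describe the new bond there. At 44% of the stretch of the path in which the bonds change the electronic energy at B3LYP-D3(BJ)/ma-def2-SVP (with p functions on hydrogen) in a conductor-like polarizable continuum model of tetrahydrofuran is 2.0 kcal/mol above the complex of the two partners, with N2-C6 at 2.28 Å (bond order 0.22). How high is the saddle point? The climb to it comes to a barrier of 2.0 kcal/mol in electronic energy above the complex of the two partners at B3LYP-D3(BJ)/ma-def2-SVP (with p functions on hydrogen) in a conductor-like polarizable continuum model of tetrahydrofuran. Beside this value stands a barrier of 3.5 kcal/mol in electronic energy above the complex of the two partners at ωB97M-V/def2-TZVP//B3LYP-D3(BJ)/ma-def2-SVP (with p functions on hydrogen) in a conductor-like polarizable continuum model of tetrahydrofuran. On the height of the saddle point, the blind forecast of 12.0 kcal/mol for the barrier in electronic energy above the complex of the two partners at B3LYP-D3(BJ)/ma-def2-SVP (with p functions on hydrogen) in a conductor-like polarizable continuum model of tetrahydrofuran was 10.0 kcal/mol too high. The same scale locates the change in N2-C6 as a whole. N2-C6 reaches half of its change at 65% of the stretch of the path in which the bonds change. Next comes the position of the saddle point. The blind forecast that the transition state would be late does not hold: judged by how far the bond changes have come, the transition state is early.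

The next place to look is the closing part of the stretch. Distance and bond order of N2-C6 are again the quantities of interest. At 96% of the stretch of the path in which the bonds change the electronic energy at B3LYP-D3(BJ)/ma-def2-SVP (with p functions on hydrogen) in a conductor-like polarizable continuum model of tetrahydrofuran is 3.8 kcal/mol below the complex of the two partners, with N2-C6 at 1.64 Å (bond order 0.72). Then comes a reaction energy in electronic energy between the minima at the two ends of the path at B3LYP-D3(BJ)/ma-def2-SVP (with p functions on hydrogen) in a conductor-like polarizable continuum model of tetrahydrofuran that comes to -5.3 kcal/mol. At this level the right-hand side lies lower than forecast: below the complex of the two partners, rather than near or above it. The blind forecast that the path would run in one stage holds: the path has a single stage.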